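`C[CH-:3]/[NH+:4]=[N:9]\[CH:6](C)C`

Student: How far does the barrier of this hydrogen shift move when the level of theory is changed?

Tutor: Start with the ring in which the bonds change. At the saddle point the reacting atoms H6, C3, N4, N9 and C6 form a ring of five atoms, and every change of the step happens among them. Write the step out: `C[CH-:3]/[NH+:4]=[N:9]\[CH:6](C)C>>C[CH2:3][NH:4][N:9]=[C:6](C)C`. In the reactant `C[CH-:3]/[NH+:4]=[N:9]\[CH:6](C)C`, C3 is drawn with a negative formal charge and its neighbour N4 with a positive one. N4 is drawn with a double bond to N9, and N9 is joined to C6, the carbon that bears two methyl groups and H6. In the product `C[CH2:3][NH:4][N:9]=[C:6](C)C` the formal charges are gone. H6 has left C6, so C6-H6 breaks, and it now stands on C3, so C3-H6 forms. N4-N9 drops to a single bond, and C6-N9 rises to a double bond. One hydrogen crosses the chain from one carbon end to the other, and the double bond moves along by one place.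

Now to what is open. How high is the climb to that saddle point? What does each of the other levels give for it? And what does the dispersion term do to it?

A word on how the numbers come about. The saddle point and the minima on both sides of it were optimised once, and each further level is a single point on those structures. As for the convention, barriers are counted from the minimum at the reactant end of the path; unless something else is named they are given in electronic energy, in the gas phase, at B3LYP-D3(BJ)/def2-SVP.

For the barriers, the calculation gives the following answer: on the geometries optimised at B3LYP-D3(BJ)/def2-SVP, the saddle point's and those of the minima on both sides, the barrier in electronic energy above the minimum at the reactant end of the path in the gas phase comes to 28.9 kcal/mol at B3LYP-D3(BJ)/def2-SVP, 29.7 kcal/mol at B3LYP/def2-SVP and 28.6 kcal/mol at ωB97M-V/def2-TZVP.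

The reaction energies are a separate matter. At the geometry's own level the calculation gives a reaction energy of -19.3 kcal/mol in electronic energy between the minima at the two ends of the path at B3LYP-D3(BJ)/def2-SVP in the gas phase. With the dispersion term left out it gives a reaction energy of -19.4 kcal/mol in electronic energy between the minima at the two ends of the path at B3LYP/def2-SVP//B3LYP-D3(BJ)/def2-SVP in the gas phase. The third level yields a reaction energy of -24.2 kcal/mol in electronic energy between the minima at the two ends of the path at ωB97M-V/def2-TZVP//B3LYP-D3(BJ)/def2-SVP in the gas phase.

That leaves the shifts of the barrier against the geometry's own level. On the dispersion term, at B3LYP-D3(BJ)/def2-SVP, in electronic energy, the D3(BJ) dispersion term moves the barrier, counted from the minimum at the reactant end of the path, by 0.8 kcal/mol, which counts as about the same. On the third level, in electronic energy in the gas phase, the change from B3LYP-D3(BJ)/def2-SVP to ωB97M-V/def2-TZVP//B3LYP-D3(BJ)/def2-SVP moves the barrier, counted from the minimum at the reactant end of the path, by 0.3 kcal/mol, which counts as about the same.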